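`C[CH2:3][C:9][N:1](C)C`

One bond has to be made, H3-C9, and one has to be broken, H3-C3, in this reaction: `C[CH2:3][C:9][N:1](C)C>>C/[CH:3]=[CH:9]/[N:1](C)C`. The step drawn here, read from left to right, is a 1,2-shift of hydrogen in a singlet carbene.

Look at the reactant with me. What do you find at C9? Two neighbours and nothing else: C3 on one side, N1 on the other, and you see no hydrogen on it. That is the carbene carbon of this step. What sits on N1? Two methyl groups, and with C9 that gives the nitrogen three carbon neighbours. And C3? You count four neighbours there: C9, a methyl group, the hydrogen we call H3 and a second hydrogen. So the reactant is an open chain: a methyl group, then the methylene carbon C3, then C9, then the dimethylamino nitrogen N1. You will find no ring anywhere in it, and no charge is drawn on any atom.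

Where does H3 go? It leaves C3 and takes its place on C9, the neighbouring carbon, so H3-C3 breaks and H3-C9 forms. The methyl group on C3, the unnamed hydrogen on C3 and the two methyl groups on N1 stay where they are drawn.

What is new in the product? C3-C9 rises to a double bond. C9 now bears the former H3 and N1, and C3 bears its methyl group and one hydrogen. The line between C9 and N1 is drawn single on both sides of the arrow.

The geometries come from B3LYP-D3(BJ)/def2-SVP; the barriers, electronic energies in the gas phase, count from the reactant at its lowest located minimum. The barrier of this step: 28.0 kcal/mol at B3LYP/def2-SVP; 28.2 kcal/mol at B3LYP-D3(BJ)/def2-SVP; the move, +0.2 kcal/mol. For that change the class's median is +0.3 kcal/mol over 117 steps computed alike; eight of ten lie between 0.0 kcal/mol and +1.3 kcal/mol; this step lies inside that span. Between B3LYP/def2-SVP and B3LYP-D3(BJ)/def2-SVP the class's median move is small, +0.3 kcal/mol: on a next step of this class computed alike it is the allowance that counts: 1.0 kcal/mol around the barrier at B3LYP/def2-SVP with the median added, as in eight of ten or more of these steps. This step's own sum, 28.3 kcal/mol, misses its barrier at B3LYP-D3(BJ)/def2-SVP by 0.1 kcal/mol: within the allowance; with nothing added the two barriers lie 0.2 kcal/mol apart; this step is itself among the 117 steps counted.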